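`CC(=O)c1ccc([N:7]2[CH2:1][CH2:9][C:3]2=O)cc1`

Four bonds are at stake, C9-C3, C1-N7, C9-C1 and N7-C3, in the reaction `CC(=O)c1ccc([N:7]2[CH2:1][CH2:9][C:3]2=O)cc1>>CC(=O)c1ccc([N:7]=[C:3]=O)cc1.[CH2:1]=[CH2:9]`. The step drawn here, read from left to right, is a [2+2] cycloreversion of a beta-lactam to an alkene and an isocyanate. The reactant, `CC(=O)c1ccc([N:7]2[CH2:1][CH2:9][C:3]2=O)cc1`, contains a four-membered lactam ring. Read around that ring, N7 is bonded to C1, C1 to C9, C9 to C3, and C3 back to N7. C3 is the carbonyl carbon of the lactam: it carries a doubly bonded oxygen outside the ring, and its two ring neighbours are N7 and C9. C1 and C9 are both methylene carbons, each bearing two hydrogens and no other substituent. N7 bears no hydrogen; its third bond leads out of the ring to a benzene ring. In the para position to N7 on that benzene ring stands an acetyl group, a ketone whose atoms carry no labels and whose bonds are absent from the four at stake. The two bonds that break are C9-C3 and C1-N7, which share no atom, and the ring opens into two pieces of two ring atoms each. C9-C1 rises to a double bond. C1 and C9 are then the two methylene ends of ethene, `C=C`. N7-C3 rises to a double bond. C3 now bears two double bonds, one to N7 and one to its oxygen, and N7 retains the benzene ring with its acetyl group, in the isocyanate `CC(=O)c1ccc(N=C=O)cc1`. In this class one molecule passes through the saddle point; level, geometries and harmonic frequencies: B3LYP-D3(BJ)/def2-SVP, gas phase; both barriers count from the reactant at its lowest located minimum. The energy that vibrations keep at absolute zero, the zero-point energy, differs between starting point and saddle point: that difference is added. 58.5 kcal/mol in electronic energy, 55.0 kcal/mol with zero-point energy: a correction of -3.5 kcal/mol. In the 43 reactions counted for this class the median correction is -3.3 kcal/mol, four in five from -3.5 kcal/mol to -2.5 kcal/mol. A margin of 0.8 kcal/mol around the electronic barrier less 3.3 kcal/mol took in at least four in five of these reactions: keep it for a further reaction. Here: 58.5 kcal/mol less 3.3 kcal/mol leaves 55.2 kcal/mol, against 55.0 kcal/mol computed: 0.2 kcal/mol apart, inside the margin.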